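Student: How high is the barrier when these two molecules close a ring, and what does the transition state look like?

Tutor: Let me begin with a forecaster who saw only the drawn structures. The forecaster thought at once of a cycloaddition in which a three-atom unit adds across an alkene. It reasoned that the carbon end of that unit would pair with the alkene carbon that carries the methyl group and the bromine, and that the oxygen end would meet the open methylene carbon. The forecaster mistakenly judged both molecules to be of low polarity, though the one with the three-atom unit, a nitrile oxide, is strongly polar. It expected the carbon-carbon contact at the saddle point to be the longer of the two, because it pictured that alkene carbon as the more encumbered site and the oxygen as a small atom meeting an open end. The forecaster assumed that the bromine would help by induction and that the groups around the new carbon-carbon bond would oppose that help. For the barrier it reasoned that additions of this kind to weakly activated alkenes should cost a moderate amount of energy, and that counting from the complex of the two molecules should add something on top. The forecaster concluded that the transition state would come early, since it expected the reaction to release energy.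

Now to the molecules themselves. To fix the names, partner A is `CC(C)[C:7]#[N+:3][O-:9]`, which bears N3, C7 and O9, and partner B is `[CH2:6]=[C:1](C)Br`, which bears C1 and C6. In the drawing of the whole change, `CC(C)[C:7]#[N+:3][O-:9].C[C:1](Br)=[CH2:6]>>CC(C)[C:7]1=[N:3][O:9][CH2:6][C@@:1]1(C)Br`, C7-C1 forms and O9-C6 forms, so a ring closes. That ring of the product has five members and holds C7, N3, O9, C6 and C1. C1 keeps its methyl group and its bromine, and C7 keeps its isopropyl group. Within the ring, C7-N3 drops to a double bond and C1-C6 drops to a single bond.

What does the path look like? In the calculation, the path runs in one stage. At the saddle point the five reacting atoms form a ring. Take the carbon-carbon contact to begin with: the optimised structure has C7-C1 at 2.19 Å at the transition state. The forecast of 2.25 Å for C7-C1 is 0.06 Å longer than the calculated value and counts as a hit. For reference, the same pair of atoms ends as C7-C1 at 1.51 Å at the product end of the path. The carbon-oxygen contact comes next, and here the saddle point shows O9-C6 at 2.23 Å at the transition state. On this distance, the forecast of 2.15 Å for O9-C6 is 0.08 Å shorter than the calculated value and counts as a hit.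

Lengths alone do not tell how much bonding there is, which is a matter of bond orders. A word on what they mean here: the bond orders are of Wiberg's kind, in the IAO basis and the charges are IAO charges, at B3LYP-D3(BJ)/def2-SVP. By that measure, the bond order of C7-C1 at the transition state, 0.32, and that of O9-C6, 0.27, are about the same. Counted against the product, the two forming bonds have made 30% of their change in bond order on average at the transition state. The old bonds can be read the same way, with a bond order of 2.11 for C7-N3 and a bond order of 1.61 for C1-C6. That brings us to where the saddle point lies on the path. The blind forecast that the transition state would be early holds: the saddle point is early.

Finally the energies, and their convention has to be stated once: what follows is electronic energy at ωB97M-V/def2-TZVP on geometries from B3LYP-D3(BJ)/def2-SVP in the gas phase wherever nothing else is named, with each barrier counted from the complex of the two partners. From the complex to the ring, the computed path has a -41.3 kcal/mol reaction energy in electronic energy between the minima at the two ends of the path at ωB97M-V/def2-TZVP//B3LYP-D3(BJ)/def2-SVP in the gas phase. The climb to the saddle point is your actual question, and the calculation finds a barrier in electronic energy above the complex of the two partners at ωB97M-V/def2-TZVP//B3LYP-D3(BJ)/def2-SVP in the gas phase that comes to 22.1 kcal/mol. As for the height, the blind forecast of 15.0 kcal/mol for the barrier in electronic energy above the complex of the two partners at ωB97M-V/def2-TZVP//B3LYP-D3(BJ)/def2-SVP in the gas phase lies 7.1 kcal/mol under the calculated value.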